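Let us start with the bonds, and here is the reaction that carries them: `O=C1CC/[N+:9](=[CH:3]\C2CC2)[N-:4]1.[CH2:1]=[O:8]>>O=C1CC[N:9]2[C@H:3](C3CC3)[CH2:1][O:8][N:4]12`. Read the labels with me. Two bonds form, C3-C1 and N4-O8. C3-N9 drops to a single bond, and C1-O8 drops to a single bond. What do you see on the left? You see a five-membered ring with a carbonyl group, in which N9 bears a positive formal charge and N4 a negative one. C3 is doubly bonded to N9 and carries a cyclopropyl group. C1 and O8 are the two ends of the partner's carbonyl group. And on the right? The product has two five-membered rings that share the two nitrogen atoms.

As drawn, from left to right, this step is a 1,3-dipolar cycloaddition of an azomethine imine to a carbonyl group. This way round is one of two ways in which these two partners could add; calculation alone does not settle which way such partners take in an experiment.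

The saddle point and the minima on both sides were optimised at B3LYP-D3(BJ)/def2-SVP, in gas phase. Every other level you meet today is a single point on those geometries. How high is the barrier at each level, and how far does the number differ from one level to the next? Mark this: what follows is electronic energy at B3LYP-D3(BJ)/def2-SVP in the gas phase, with each barrier counted from the separated molecules, wherever nothing else is named.

Let us take the shifts before the barriers. What does the dispersion term do? At B3LYP-D3(BJ)/def2-SVP, in electronic energy, the D3(BJ) dispersion term lowers the barrier, counted from the separated molecules, by 5.9 kcal/mol. Now keep the dispersion term and change the basis set: set against B3LYP-D3(BJ)/def2-SVP, B3LYP-D3(BJ)/def2-TZVP//B3LYP-D3(BJ)/def2-SVP raises the barrier, counted from the separated molecules, by 4.7 kcal/mol; both barriers are in electronic energy in the gas phase. Next comes the first of three other levels: set against B3LYP-D3(BJ)/def2-SVP, M06-2X/6-31G(d)//B3LYP-D3(BJ)/def2-SVP raises the barrier, counted from the separated molecules, by 1.4 kcal/mol; both barriers are in electronic energy in the gas phase. And the other two? Set against B3LYP-D3(BJ)/def2-SVP, ωB97M-V/def2-TZVP//B3LYP-D3(BJ)/def2-SVP raises the barrier, counted from the separated molecules, by 3.4 kcal/mol; both barriers are in electronic energy in the gas phase. Finally, set against B3LYP-D3(BJ)/def2-SVP, ωB97X-D/6-311+G(d,p)//B3LYP-D3(BJ)/def2-SVP raises the barrier, counted from the separated molecules, by 2.7 kcal/mol; both barriers are in electronic energy in the gas phase.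

And the barriers themselves? On the geometries optimised at B3LYP-D3(BJ)/def2-SVP, the saddle point's and those of the minima on both sides, the barrier in electronic energy above the separated molecules in the gas phase comes to 12.5 kcal/mol at B3LYP-D3(BJ)/def2-SVP, 18.4 kcal/mol at B3LYP/def2-SVP, 17.2 kcal/mol at B3LYP-D3(BJ)/def2-TZVP, 13.9 kcal/mol at M06-2X/6-31G(d), 15.9 kcal/mol at ωB97M-V/def2-TZVP and 15.2 kcal/mol at ωB97X-D/6-311+G(d,p).

Now look at the two ends of the path. What separates the relaxed molecules on the left from the product on the right? The calculation opens with a reaction energy of 8.5 kcal/mol at B3LYP-D3(BJ)/def2-SVP in the gas phase, in electronic energy, between the separate, relaxed molecules of the two sides. Then, in the same order as before, comes a reaction energy of 13.9 kcal/mol at B3LYP/def2-SVP//B3LYP-D3(BJ)/def2-SVP in the gas phase, in electronic energy, between the separate, relaxed molecules of the two sides. Next you meet a reaction energy of 15.0 kcal/mol at B3LYP-D3(BJ)/def2-TZVP//B3LYP-D3(BJ)/def2-SVP in the gas phase, in electronic energy, between the separate, relaxed molecules of the two sides. After that stands a reaction energy of 1.0 kcal/mol at M06-2X/6-31G(d)//B3LYP-D3(BJ)/def2-SVP in the gas phase, in electronic energy, between the separate, relaxed molecules of the two sides. The remaining two entries are a reaction energy of 3.9 kcal/mol at ωB97M-V/def2-TZVP//B3LYP-D3(BJ)/def2-SVP in the gas phase, in electronic energy, between the separate, relaxed molecules of the two sides and a reaction energy of 7.0 kcal/mol at ωB97X-D/6-311+G(d,p)//B3LYP-D3(BJ)/def2-SVP in the gas phase, in electronic energy, between the separate, relaxed molecules of the two sides.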